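`CC(C)[CH2:6][S:5][S@:1](C)=[O:2]`

H6-O2 has to form, and H6-C6 and S5-S1 have to break, in `CC(C)[CH2:6][S:5][S@:1](C)=[O:2]>>CC(C)[CH:6]=[S:5].C[S:1][OH:2]`. The step drawn here, read from left to right, is a syn elimination of a thiosulfinate over five centres, giving a thiocarbonyl compound and a sulfenic acid. The reactant `CC(C)[CH2:6][S:5][S@:1](C)=[O:2]` holds two linked sulfur atoms. S1 is a stereocentre and carries a methyl group and the doubly bonded O2. S5 is joined to the methylene carbon C6, which bears H6, a second hydrogen and an isopropyl group. The reacting atoms form a ring of five atoms at the saddle point. C6-S5 rises to a double bond, and S1-O2 drops to a single bond. In `CC(C)[CH:6]=[S:5]`, C6 now bears one hydrogen and the isopropyl group beside its double bond to S5. In `C[S:1][OH:2]`, S1 bears the methyl group and O2, and O2 bears the former H6. Barriers from the reactant at its lowest located minimum, in electronic energy, in the gas phase, on geometries optimised at B3LYP-D3(BJ)/def2-SVP. From M06-2X/def2-TZVP to ωB97M-V/def2-TZVP this step's barrier goes from 25.3 kcal/mol to 27.2 kcal/mol: by +1.9 kcal/mol. Computed alike, 96 steps of its class show a median move of +2.1 kcal/mol; between +1.8 kcal/mol and +2.2 kcal/mol fall eight of ten moves: this step lies inside that span. For a next step computed alike expect the barrier at ωB97M-V/def2-TZVP within 0.3 kcal/mol of its barrier at M06-2X/def2-TZVP plus the class's median: in eight of ten cases or more a counted step stayed within the allowance. By themselves this step's two barriers differ by 1.9 kcal/mol; adding the median gives 27.4 kcal/mol and leaves 0.2 kcal/mol: within the allowance. This step is one of the 96 steps counted.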